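In the reaction as drawn, `CC(C)(C)[C:9](/[CH:2]=[CH:8]\[O:7][SiH:1](C)C)=[O:3]>>CC(C)(C)/[C:9](=[CH:2]/[CH:8]=[O:7])[O:3][SiH:1](C)C`, a tert-butyl group sits on C9, the carbonyl carbon, and a silyl group sits on O7, with one hydrogen and two methyl groups on Si1. As drawn, from left to right, this step is a 1,5-shift of a silyl group between the two oxygens of a silyl enol ether of a 1,3-dicarbonyl compound. The reactant `C[SiH:1](C)[O:7]/[CH:8]=[CH:2]\[C:9](=[O:3])C(C)(C)C` is a ketone at one end of a three-carbon chain. C9 carries O3 by a double bond and is joined to C2 by a single bond. C2 and C8 each bear one hydrogen and share a double bond, and the drawing places C9 and O7 on the same side of it. C8 holds O7 by a single bond, and O7 in turn holds Si1, which leaves an oxygen at each end of the chain: O3 on C9 and O7 on C8. Two bonds to silicon change: O3-Si1 forms and O7-Si1 breaks. In the same step, C9-C2 rises to a double bond, C2-C8 drops to a single bond, C8-O7 rises to a double bond and O3-C9 drops to a single bond. The tert-butyl group and the hydrogen and methyl groups on Si1 stand outside this list of changes. In the product `C[SiH:1](C)[O:3]/[C:9](=[CH:2]\[CH:8]=[O:7])C(C)(C)C`, silicon sits on O3, and C8 with O7 is now an aldehyde group. C9 now bears O3 by a single bond, the tert-butyl group and a double bond to C2, and the drawing places O3 and C8 on the same side of that new double bond. On geometries from B3LYP-D3(BJ)/def2-SVP throughout: electronic energies in the gas phase, with barriers from the reactant at its lowest located minimum. Between B3LYP-D3(BJ)/def2-SVP and B3LYP-D3(BJ)/def2-TZVP this step's barrier moves by +0.6 kcal/mol: from 8.7 kcal/mol to 9.3 kcal/mol. Eight of ten of the 96 steps of its class computed alike show a move between +0.2 kcal/mol and +1.4 kcal/mol, with a median of +0.7 kcal/mol: this step lies inside that span. For a next step of this class computed alike: add the class's median to the barrier at B3LYP-D3(BJ)/def2-SVP and allow for 0.7 kcal/mol: in eight of ten or more of these steps the sum lay that near the barrier at B3LYP-D3(BJ)/def2-TZVP. On this step itself 8.7 kcal/mol with the median added gives 9.4 kcal/mol, 0.1 kcal/mol from the 9.3 kcal/mol at B3LYP-D3(BJ)/def2-TZVP: within that allowance; without the median added the miss is 0.6 kcal/mol; this step is one of the 96 steps counted.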